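Both reactants are drawn as the same molecule, `O=CO`, and the case turns on the different parts the two copies play. In `O[CH:9]=[O:1]` the reacting carbon C9 carries one hydrogen and a hydroxyl group and is doubly bonded to O1. In `O=[CH:6][OH:2]` the carbon C6 carries the hydrogen H6, a carbonyl oxygen that keeps its place, and the hydroxyl oxygen O2 with its hydrogen H2. The products are `O[CH2:9][OH:1]` and `O=[C:6]=[O:2]`. Four bonds to hydrogen are at stake. C9-H6 forms and O1-H2 forms, while H6-C6 breaks and O2-H2 breaks. Alongside these, C9-O1 drops to a single bond and C6-O2 rises to a double bond. The reacting atoms C9, O1, H2, O2, C6 and H6 close a ring of six atoms at the transition state, so both hydrogens pass from one molecule to the other within one cycle.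

From the structures alone, one would expect the two hydrogens to behave differently. The forecaster reasoned that H2 moves between two oxygens and that such a shift should run readily. It reasoned that H6 would have to leave a carbon for a carbonyl carbon bearing a hydroxyl group, and it expected this transfer to be the demanding part. The forecaster argued that the arriving proton would make C9 a readier receiver of H6, and that the donor molecule would then release H6 with greater ease. O1-H2 was therefore expected to change before H6-C6, and the path was expected to run in two stages within one barrier. The forecaster judged the overall reaction to be close to thermoneutral, so it expected a central transition state. It also expected a costly barrier for an uncatalysed transfer between neutral molecules.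

Two conventions are needed for following the path: unless something else is named, an energy here is an electronic energy at B3LYP-D3(BJ)/def2-SVP in the gas phase, and a barrier is counted from the complex of the two partners, and bond orders are Wiberg bond orders in the IAO basis. At the reactant end the matter of interest is where the two hydrogens stand relative to their old and new partners: 3% into the stretch of the path in which the bonds change, the electronic energy at B3LYP-D3(BJ)/def2-SVP in the gas phase stands at 16.6 kcal/mol above the complex of the two partners; C9-H6 is 1.79 Å long (bond order 0.07), O1-H2 is 1.55 Å long (0.14), H6-C6 is 1.12 Å long (0.84), O2-H2 is 0.98 Å long (0.71). What to look at next is the summit and its place on the path. The calculation gives a 35.2 kcal/mol barrier in electronic energy above the complex of the two partners at B3LYP-D3(BJ)/def2-SVP in the gas phase, and beside it a 42.8 kcal/mol barrier in electronic energy above the complex of the two partners at ωB97M-V/def2-TZVP//B3LYP-D3(BJ)/def2-SVP in the gas phase. On the height, the blind forecast of 39.0 kcal/mol for the barrier in electronic energy above the complex of the two partners at B3LYP-D3(BJ)/def2-SVP in the gas phase came out 3.8 kcal/mol too high. As to location, the transition state comes at 35% of the stretch of the path in which the bonds change, and the blind forecast that the transition state would be central holds: judged by how far the bond changes have come, the transition state is central.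

How do the four bonds to hydrogen share the stretch? For the pair at oxygen, O2-H2 reaches half of its change at 32% of the stretch of the path in which the bonds change and O1-H2 reaches half of its change at 33% of that stretch. For the pair at carbon, H6-C6 reaches half of its change at 39% of that stretch and C9-H6 reaches half of its change at 39% of that stretch. On the sequence, the blind forecast that O1-H2 would change before H6-C6 along the path has the numbers leaning in its favour: they put O1-H2 ahead, though not by enough on every measure for a firm call. On the form of the path, the forecast that the path would run in two stages does not hold: the path has a single stage.

It remains to see the same four distances at the product end, where both hydrogens belong to the diol: 99% into the stretch of the path in which the bonds change, the electronic energy at B3LYP-D3(BJ)/def2-SVP in the gas phase stands at 7.8 kcal/mol above the complex of the two partners; C9-H6 is 1.11 Å long (bond order 0.91), O1-H2 is 0.96 Å long (0.80), H6-C6 is 2.03 Å long (0.02), O2-H2 is 1.74 Å long (0.07).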